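Both reactants carry their substituents at or beside the atoms that react. In the azide `[N-:7]=[N+:2]=[N:4]c1ccc(Cl)cc1`, N4 bears the chlorinated phenyl ring, with the chlorine para to it; N2 is the central nitrogen, with a formal positive charge, and N7 is the terminal nitrogen, with a formal negative charge and no substituent. In the alkene `C[C:9](C)=[CH:6][N+](=O)[O-]`, C9 bears two methyl groups and C6 bears one hydrogen and the nitro group, so the two ends of the double bond differ in what they carry. The reaction as drawn is `Clc1ccc([N:4]=[N+:2]=[N-:7])cc1.C[C:9](C)=[CH:6][N+](=O)[O-]>>C[C:9]1(C)[N:4](c2ccc(Cl)cc2)[N:2]=[N:7][C@H:6]1[N+](=O)[O-]`. N4 ends bonded to C9 and N7 ends bonded to C6, and a ring closes through N2. N4-C9 forms, N7-C6 forms, and C9-C6 and N2-N4 each drop to a single bond. Two bonds form and none breaks. The product holds a five-membered ring. The two methyl groups now stand on the ring carbon bonded to the aryl-bearing N4, and the nitro group stands on the ring carbon bonded to N7.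

As drawn, from left to right, this step is a 1,3-dipolar cycloaddition of an azide to an alkene.

What follows is electronic energy at B3LYP-D3(BJ)/def2-SVP in the gas phase, with each barrier counted from the complex of the two partners, wherever nothing else is named. The bond orders are of Wiberg's kind, in the IAO basis and the charges are IAO charges.

The atoms to look at along the path are N4 with C9 and N7 with C6. 24% into the stretch of the path in which the bonds change, the electronic energy at B3LYP-D3(BJ)/def2-SVP in the gas phase stands at 18.3 kcal/mol above the complex of the two partners; N4-C9 is 2.30 Å long (bond order 0.16), N7-C6 is 2.34 Å long (0.15). Where does the transition state lie along this stretch? The transition state comes at 44% of the stretch of the path in which the bonds change. The transition state carries a barrier of 21.9 kcal/mol above the complex of the two partners, in electronic energy at B3LYP-D3(BJ)/def2-SVP in the gas phase. Beside it stands a barrier of 25.1 kcal/mol above the complex of the two partners, in electronic energy at ωB97M-V/def2-TZVP//B3LYP-D3(BJ)/def2-SVP in the gas phase. How far have N4-C9 and N7-C6 come at this transition state? The two forming bonds have made 37% of their change in bond order at the transition state, on average: by that measure (under 40% early, over 60% late) it is early; where it lies on the way, in per cent of the stretch, is another measure. Has one of the two gone further there? N4-C9 and N7-C6 are about equally far along at the transition state.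

Do the two bonds change together or one after the other? Along the path N4-C9 and N7-C6 change together. And where along the stretch has each reached the midpoint of its change? N4-C9 has made half of its change by 54% of the stretch of the path in which the bonds change, and N7-C6 has made half of its change by 54% of that stretch. Along the path the bonds change in one stage.

The atoms to look at next are again N4, C9, N7 and C6. 96% into the stretch of the path in which the bonds change, the electronic energy at B3LYP-D3(BJ)/def2-SVP in the gas phase stands at 4.9 kcal/mol below the complex of the two partners; N4-C9 is 1.61 Å long (bond order 0.85), N7-C6 is 1.54 Å long (0.95). The path goes on beyond the point at 96% of that stretch: the energy there is still 8.7 kcal/mol above the minimum at the product end of the path. The step has a -13.6 kcal/mol reaction energy between the minima at the two ends of the path, in electronic energy at B3LYP-D3(BJ)/def2-SVP in the gas phase.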